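Let your eye go straight to what sits on the reacting atoms in this step: `C[CH:7]=[N+:1]=[N-:5].COC[C:6](C)=[S:9]>>COC[C@:6]1(C)[N:5]=[N:1][C@@H:7](C)[S:9]1`. What does C7 carry? It bears one methyl group and one hydrogen, and it is double-bonded to N1. N1 has a formal plus charge and is double-bonded in turn to N5, the end atom of the chain, which has a formal minus charge. And what about the other molecule? C6 bears a methyl group and a methylene group, and that methylene carries a methoxy group, which puts the oxygen two bonds away from C6. S9 has one bond only, its double bond to C6. Neither reactant contains a ring.

As drawn, from left to right, this step is a 1,3-dipolar cycloaddition of a diazo compound to a thiocarbonyl group.

Now read across the arrow, atom by atom. Which bonds are new? C7-S9 forms, joining the carbon of the diazo compound to the sulfur of the thiocarbonyl group. N5-C6 forms as well, joining the end nitrogen to the thiocarbonyl carbon. That makes two new bonds, and each one links the two molecules. What happens to the old multiple bonds? C7-N1 drops to a single bond, and S9-C6 drops to a single bond. N1-N5 is drawn as a double bond on both sides of the arrow, and the formal charges on N1 and N5 are absent from the product as drawn.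

What do you get? The product contains a ring of five atoms: two carbons, two nitrogens and one sulfur. Walk around it and you pass C6, N5, N1, C7 and S9, and then you are back at C6. The sulfur sits between the two carbons, and the two nitrogens sit side by side. Count the neighbours, too. C6 goes from three to four, still with its methyl group and its methoxymethyl group. C7 goes from three to four, still with its methyl group and its hydrogen. The product is drawn with a defined configuration at both C6 and C7. Between the two ends of the path lies the saddle point, where the reacting atoms form a ring of five atoms.

Energies are electronic, at B3LYP-D3(BJ)/def2-SVP in the gas phase, counted from the complex of the two partners; how far a bond has come means the share made of its change in Wiberg bond order between the path's two ends. 4.7 kcal/mol up to the saddle point, -26.2 kcal/mol from end to end of the path. At the saddle point C7-S9 measures 2.51 Å (bond order 0.29) and N5-C6 measures 2.27 Å (bond order 0.28). At the saddle point the two forming bonds have come 28% of their way on the mean; its class, 49 steps computed alike, has a median of 31%, with eight of ten from 27% to 37%: this step lies at the lower edge of that span, within a point of its end. These steps split at their median reaction energy, -23.1 kcal/mol: the more downhill half has its saddle points at a median of 28%, the other half at 36%: in this class the bonds have come less far at the saddle points of the more downhill steps; this step is of the more downhill half. Three classes computed alike, in the order of their median reaction energies, each with that median and with the median of how far the bonds have come at its saddle points: 154 steps of the kind a 1,3-dipolar cycloaddition of an azide to an alkyne: -66.5 kcal/mol, 22%; this step's own class, 49 steps: -23.1 kcal/mol, 31%; 60 steps of the kind a four-centre elimination of a hydrogen halide: +14.1 kcal/mol, 50%. On a next step of this step's class allow for 6 points to either side of the class's median: eight of ten or more of its steps lie within that; less far the more downhill that next step is. For steps of this kind the more reliable ωB97M-V/def2-TZVP puts the reaction energy about 8 kcal/mol lower than B3LYP-D3(BJ)/def2-SVP does, which would make it about -34 kcal/mol for this step. At ωB97M-V/def2-TZVP the median reaction energy for this step's class would be about -31 kcal/mol in place of -23.1 kcal/mol.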